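The one bond that has to be made in `c1coc(-c2ccc[n:1][c:6]2[N:4]=[N+:2]=[N-:7])c1>>c1coc(-c2ccc[n:1]3[n:7][n:2][n:4][c:6]23)c1` is N1-N7, and the drawing shows no bond that has to be broken. N1 is the nitrogen of the pyridine ring. N7 is the terminal nitrogen of the azide chain, which is attached to C6 through C6-N4 and runs on through N4 and N2. C6 is bonded to N1, so the chain starts on the ring carbon next to the ring nitrogen, and its terminal atom has to bond to that nitrogen. N2-N7 is the bond at the terminal end of the chain, drawn as a double bond, with a formal positive charge on N2 and a formal negative charge on N7. The right-hand structure has a five-membered ring of four nitrogens and one carbon, fused to the six-membered ring. The furan ring is drawn the same on both sides.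

The step drawn here, read from left to right, is an azide-tetrazole ring closure.

That much can be read from the drawing, and nothing more can. A careful reader has to ask what the two structures leave open. How high is the climb from the left-hand structure? Where on the path does the transition state lie? Is there one summit, or does the path halt somewhere on the way? At what point does the new bond reach the middle of its change? And how do the two ends of the path stand relative to each other?

None of these can be answered until the terms are fixed. Here energies are given in electronic energy at B3LYP-D3(BJ)/def2-SVP in the gas phase, unless something else is named, and a barrier is counted from the minimum at the reactant end of the path. For the bonds, bond orders are Wiberg bond orders in the IAO basis and charges are IAO charges.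

The thing to look at in the molecule is the gap between N1 and N7, with its length and its bond order read side by side. In the calculation, at 3% of the stretch of the path in which the bonds change the electronic energy at B3LYP-D3(BJ)/def2-SVP in the gas phase is 13.3 kcal/mol above the minimum at the reactant end of the path, with N1-N7 at 2.45 Å (bond order 0.09).

Now the summit has to be looked at. How high is the climb, and how much hangs on the method? The climb comes out as a barrier in electronic energy above the minimum at the reactant end of the path at B3LYP-D3(BJ)/def2-SVP in the gas phase that comes to 18.7 kcal/mol. Beside it stands a barrier in electronic energy above the minimum at the reactant end of the path at ωB97M-V/def2-TZVP//B3LYP-D3(BJ)/def2-SVP in the gas phase that comes to 18.9 kcal/mol.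

A height alone leaves the place of the summit open. Where does it stand? The transition state lies at 44% of the stretch of the path in which the bonds change. Judged by how far the bond changes have come, the transition state is early.

The question of a halt still needs its answer. Is there a second summit to look for? The path runs in one stage.

That leaves the new bond itself, and the middle of its change. N1-N7 reaches half of its change at 60% of the stretch of the path in which the bonds change.

The gap between N1 and N7 is worth reading once more, now at the close of the stretch. Next, at 97% of the stretch of the path in which the bonds change the electronic energy at B3LYP-D3(BJ)/def2-SVP in the gas phase is 2.3 kcal/mol above the minimum at the reactant end of the path, with N1-N7 at 1.44 Å (bond order 1.09). The point at 97% of that stretch is not the path's end: its energy stands 4.0 kcal/mol above the minimum at the product end of the path. The step has a reaction energy of -1.7 kcal/mol in electronic energy between the minima at the two ends of the path at B3LYP-D3(BJ)/def2-SVP in the gas phase.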